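Start with the drawing: `CS(=O)(=O)[C:1]([CH:8]=[CH2:6])=[CH2:7].Clc1ccccc1[CH:2]=[O:5]>>CS(=O)(=O)[C:1]1=[CH:8][CH2:6][C@@H:2](c2ccccc2Cl)[O:5][CH2:7]1`. What sits on the reacting atoms? C1 bears the methylsulfonyl group and a double bond to C7. It also holds C8, which is double-bonded to C6. On the other partner, the aldehyde carbon C2 is double-bonded to O5 and carries a benzene ring with a chlorine in the ortho position.

Which bonds have to change? Two bonds form: C6-C2 is a new bond and C7-O5 is a new bond. C8-C1 rises to a double bond, C6-C8 drops to a single bond, C1-C7 drops to a single bond and C2-O5 drops to a single bond. At the transition state the reacting atoms form a ring of six atoms, and the path is endo.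

As drawn, from left to right, this step is a hetero-Diels-Alder reaction of a diene with a heterodienophile.

What barrier might you estimate from the structures alone? The forecaster reasoned that the sulfonyl group would pull density out of the diene. It reasoned that the aldehyde carbonyl would be electron-poor as well, so neither partner would act as a strong donor. The forecaster argued that a strong carbon-oxygen pi bond would make the carbonyl a reluctant partner. It expected a barrier above that of an all-carbon cycloaddition with an activated alkene.

And the reaction energy? The forecaster reasoned that two pi bonds would be traded for two sigma bonds. It expected a moderately downhill reaction and a smaller gain than in an all-carbon cycloaddition because the carbonyl pi bond would be strong.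

Now you need a convention for the numbers. The setting, unless another is named: electronic energy, ωB97M-V/def2-TZVP//B3LYP-D3(BJ)/def2-SVP, the gas phase, with a barrier measured from the separated molecules.

How high is the saddle point, then? The calculation finds a 17.8 kcal/mol barrier in electronic energy above the separated molecules at ωB97M-V/def2-TZVP//B3LYP-D3(BJ)/def2-SVP in the gas phase. The blind forecast of 28.0 kcal/mol for the barrier in electronic energy above the separated molecules at ωB97M-V/def2-TZVP//B3LYP-D3(BJ)/def2-SVP in the gas phase proved 10.2 kcal/mol too high.

Next, change the kind of energy. Bring in zero-point energy and you arrive at a 19.6 kcal/mol barrier in electronic energy with zero-point energy above the separated molecules at ωB97M-V/def2-TZVP//B3LYP-D3(BJ)/def2-SVP in the gas phase. Enthalpy comes next, with an 18.8 kcal/mol barrier in enthalpy above the separated molecules at ωB97M-V/def2-TZVP//B3LYP-D3(BJ)/def2-SVP in the gas phase.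

The free energy of activation is the gap in Gibbs free energy between the saddle point and the starting molecules, the quantity that enters the rate constant of transition state theory.

Here you meet a 33.7 kcal/mol barrier in free energy (harmonic, 1 atm) above the separated molecules at ωB97M-V/def2-TZVP//B3LYP-D3(BJ)/def2-SVP in the gas phase. Treat the low modes differently and you reach a 34.7 kcal/mol barrier in free energy (low modes after Grimme, 1 atm) above the separated molecules at ωB97M-V/def2-TZVP//B3LYP-D3(BJ)/def2-SVP in the gas phase. What does the standard state do? The harmonic treatment then gives a 31.8 kcal/mol barrier in free energy (harmonic, 1 M) above the separated molecules at ωB97M-V/def2-TZVP//B3LYP-D3(BJ)/def2-SVP in the gas phase. With both changes in place, you have a 32.8 kcal/mol barrier in free energy (low modes after Grimme, 1 M) above the separated molecules at ωB97M-V/def2-TZVP//B3LYP-D3(BJ)/def2-SVP in the gas phase.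

What about the level of theory? Keep the geometries and change only the single-point method. On the geometries optimised at B3LYP-D3(BJ)/def2-SVP, the saddle point's and those of the minima on both sides, the barrier in electronic energy above the separated molecules in the gas phase comes to 10.8 kcal/mol at B3LYP-D3(BJ)/def2-SVP, 12.0 kcal/mol at B3LYP-D3(BJ)/6-31G(d), 18.9 kcal/mol at ωB97X-D/6-311+G(d,p), 15.3 kcal/mol at ωB97X-D/def2-SVP and 17.8 kcal/mol at ωB97M-V/def2-TZVP.

Now compare each with the level of the geometries. Within the same functional, in electronic energy in the gas phase, the change from B3LYP-D3(BJ)/def2-SVP to B3LYP-D3(BJ)/6-31G(d)//B3LYP-D3(BJ)/def2-SVP raises the barrier, counted from the separated molecules, by 1.2 kcal/mol. A second functional enters next: in electronic energy in the gas phase, the change from B3LYP-D3(BJ)/def2-SVP to ωB97X-D/def2-SVP//B3LYP-D3(BJ)/def2-SVP raises the barrier, counted from the separated molecules, by 4.5 kcal/mol. Finally, in electronic energy in the gas phase, the change from B3LYP-D3(BJ)/def2-SVP to ωB97X-D/6-311+G(d,p)//B3LYP-D3(BJ)/def2-SVP raises the barrier, counted from the separated molecules, by 8.1 kcal/mol.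

Where does the step lead? The path ends with a reaction energy that comes to -12.3 kcal/mol in electronic energy between the minima at the two ends of the path at B3LYP-D3(BJ)/def2-SVP in the gas phase. The step also has a reaction energy that comes to -17.1 kcal/mol in electronic energy between the minima at the two ends of the path at ωB97M-V/def2-TZVP//B3LYP-D3(BJ)/def2-SVP in the gas phase. It further shows a reaction energy that comes to -29.5 kcal/mol in electronic energy between the separate, relaxed molecules of the two sides at ωB97M-V/def2-TZVP//B3LYP-D3(BJ)/def2-SVP in the gas phase. The blind forecast of -16.0 kcal/mol for the reaction energy in electronic energy between the separate, relaxed molecules of the two sides at ωB97M-V/def2-TZVP//B3LYP-D3(BJ)/def2-SVP in the gas phase proved 13.5 kcal/mol too high.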